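Notes to self on the acetyl shift in `C=CC[C@@H](O)C(C)=O`, going to `CC(=O)C[C@@H]1C[C@H]1O`.

On seeing the structures, the forecaster thought of a carbon group migrating along a chain while a small ring closes in the same step. What the drawing demands is plain enough. The labelled reaction is `C[C:4](=O)[C@H:7](O)C[CH:2]=[CH2:8]>>C[C:4](=O)[CH2:8][C@@H:2]1C[C@H:7]1O`. The acetyl carbon C4 sits on C7, the carbon that also carries the hydroxyl group. C7-C4 breaks. C4-C8 forms at the terminal alkene carbon. C7-C2 forms and closes the three-membered ring of the product. C2-C8 drops to a single bond. The reacting atoms C7, C4, C8 and C2 make a ring of four atoms at the transition state.

The forecaster reasoned that a carbon group could bridge the two termini only with poor orbital overlap, so the climb should be of the kind seen for uncatalysed thermal alkyl migrations. The forecaster argued that the hydroxyl group on C7 and the carbonyl group on C4 would both weaken C7-C4 and would steady the partly unbonded fragments. It reasoned that C7-C4 should therefore be stretched a good way while C4-C8 would still be poorly made, and it expected both partial bonds to be long. The forecaster judged that the product would not gain much energy from building a cyclopropane, so the transition state should sit near the middle of the path.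

Now the geometry of the saddle point, bond by bond. The optimised structure has C4-C8 at 1.75 Å at the transition state, on the way to C4-C8 at 1.52 Å at the product end of the path. On this forming bond, the blind forecast of 2.20 Å for C4-C8 at the transition state was 0.45 Å too long. The bond being given up starts with C7-C4 at 1.54 Å at the reactant end of the path, and the saddle point shows C7-C4 at 1.93 Å at the transition state. The forecast of 2.25 Å for C7-C4 was 0.32 Å too long. For the ring-closing contact the calculation finds C7-C2 at 2.01 Å. The vibrational analysis returns a single imaginary frequency of 874i cm-1, and the path runs in one stage.

Next question: how far has each bond come? A convention to remember: the charges are IAO charges and the bond orders are of Wiberg's kind, in the IAO basis, at B3LYP-D3(BJ)/def2-SVP. At the saddle point C4-C8 has covered 65% of the way to its product bond order at the transition state, and C7-C4 has covered 43% of the way to its product bond order. The guess that the making of C4-C8 would lag behind the breaking of C7-C4 does not hold. For the ring closure, C7-C2 has covered 26% of the way to its product bond order. Averaged over them, the three forming and breaking bonds have made 45% of their change in bond order on average. As to where the saddle point lies, the blind forecast that the transition state would be central holds: the transition state is central.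

Last, the energies. Convention for these: unless something else is named, an energy here is an electronic energy at ωB97M-V/def2-TZVP on geometries from B3LYP-D3(BJ)/def2-SVP in the gas phase, and a barrier is counted from the minimum at the reactant end of the path. The two ends of the path are separated by a reaction energy of 5.2 kcal/mol in electronic energy between the minima at the two ends of the path at ωB97M-V/def2-TZVP//B3LYP-D3(BJ)/def2-SVP in the gas phase. The climb itself comes out as a 74.3 kcal/mol barrier in electronic energy above the minimum at the reactant end of the path at ωB97M-V/def2-TZVP//B3LYP-D3(BJ)/def2-SVP in the gas phase. For the height of this step, the blind forecast of 58.0 kcal/mol for the barrier in electronic energy above the minimum at the reactant end of the path at ωB97M-V/def2-TZVP//B3LYP-D3(BJ)/def2-SVP in the gas phase was 16.3 kcal/mol too low.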